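`C[C@:2](c1ccoc1)([CH2:8][CH:5]=[CH2:9])[CH:1]=[CH2:7]`

How far along its path does the saddle point of this step lie, and where does that place the step among others of its class?

The bonds change in a ring of six reacting atoms at the saddle point, taken in sequence C2, C1, C7, C9, C5, C8, and that ring is a boat. The step, with labels on the reacting atoms, is `C[C@:2](c1ccoc1)([CH2:8][CH:5]=[CH2:9])[CH:1]=[CH2:7]>>C/[C:2](c1ccoc1)=[CH:1]\[CH2:7][CH2:9][CH:5]=[CH2:8]`. The step drawn here, read from left to right, is a Cope rearrangement.

The reactant is one molecule built round the quaternary carbon C2, which carries four different groups: a methyl group, a furan ring, a vinyl group made of C1 and C7, and an allyl group made of C8, C5 and C9. The furan ring is bonded to C2 through a ring carbon that is separated from the ring oxygen by one further ring carbon. C2 is a stereocentre in the reactant as drawn. In the reactant the six reacting atoms make up a chain, C7, C1, C2, C8, C5, C9, with a double bond at each end and C8-C2 in its middle.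

The two ends of that chain, C7 and C9, are methylene carbons, and C9-C7 forms between them. C8-C2 breaks in the same step. One carbon-carbon bond therefore forms and one breaks. C1-C7 drops to a single bond, and so does C9-C5. C2-C1 rises to a double bond, and so does C5-C8.

Of the reacting atoms, C2 alone carries groups other than hydrogen, the methyl group and the furan ring. C1 and C5 each carry one hydrogen, and C7, C8 and C9 each carry two.

The product is an open chain with the sequence C2, C1, C7, C9, C5, C8. C2 is now an alkene carbon that still bears the methyl group and the furan ring. C7 and C9 are methylene carbons that link the two alkene units, and C8 is a terminal methylene. As drawn, the methyl group and C7 stand on the same side of C2-C1, and the furan ring stands on the other side. The stereocentre at C2 is gone in the product.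

How far a bond has come means the share that it has made of its change in Wiberg bond order between the path's two ends; energies are electronic, at B3LYP-D3(BJ)/def2-SVP, in the gas phase, counted from the minimum at the reactant end of the path. The step has a barrier of 34.0 kcal/mol and a reaction energy of -7.2 kcal/mol. The saddle point in numbers: C9-C7 2.38 Å (bond order 0.30) and C8-C2 2.32 Å (bond order 0.33). 48%: so far, on the mean, the two forming and breaking bonds have come at the saddle point; over 509 steps of the class, computed alike, the median is 49%, and the middle eight tenths run from 47% to 53%: this step lies at the lower edge of that span. These steps split at their median reaction energy, -2.0 kcal/mol: the half with the lower reaction energies has its saddle points at a median of 48%, the other half at 50%: in this class the bonds have come less far at the saddle points of the steps with the lower reaction energies; this step is of the half with the lower reaction energies. Three classes computed alike, in the order of their median reaction energies, each with that median and with the median of how far the bonds have come at its saddle points: a 1,3-dipolar cycloaddition of a nitrile ylide to an alkene, 166 steps: -61.9 kcal/mol, 23%; a 1,3-dipolar cycloaddition of an azimine to an alkene, 45 steps: -26.9 kcal/mol, 39%; this step's class, 509 steps: -2.0 kcal/mol, 49%. This step's barrier is better taken from ωB97M-V/def2-TZVP, which on the same geometries gives 44.2 kcal/mol. At ωB97M-V/def2-TZVP the median reaction energy for the 1,3-dipolar cycloaddition of a nitrile ylide to an alkene would be about -70 kcal/mol in place of -61.9 kcal/mol.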